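The reactant end of the path holds two separate molecules, the azide `[N-]=[N+]=Nc1ccc(Cl)cc1` and the alkene `CC(C)=COC(F)(F)F`, with every bond still as drawn. With labels on the reacting atoms, the reaction reads `Clc1ccc([N:7]=[N+:8]=[N-:3])cc1.C[C:6](C)=[CH:2]OC(F)(F)F>>C[C:6]1(C)[N:7](c2ccc(Cl)cc2)[N:8]=[N:3][C@H:2]1OC(F)(F)F`.

As drawn, from left to right, this step is a 1,3-dipolar cycloaddition of an azide to an alkene.

In the azide, N7 carries the chlorophenyl ring, N8 is the central nitrogen and N3 is the terminal nitrogen. In the alkene, C6 carries two methyl groups, while C2 carries one hydrogen and the oxygen of the trifluoromethoxy group. C6 and C2 are the two carbons of the double bond. Two bonds form, N7-C6 and N3-C2, and each joins a nitrogen of the azide to a carbon of the alkene. The terminal nitrogen N3 goes to the carbon that bears oxygen, and N7, with its chlorophenyl ring, goes to the carbon that bears the two methyl groups. The central nitrogen N8 takes part in neither new bond. C6-C2 and N7-N8 each drop to a single bond. The product `C[C:6]1(C)[C@H:2](OC(F)(F)F)[N:3]=[N:8][N:7]1c1ccc(Cl)cc1` contains a five-membered ring made of three nitrogen atoms and two carbon atoms. Its substituents are those of the starting molecules: the chlorophenyl ring on N7, both methyl groups on C6, and the hydrogen and the trifluoromethoxy group on C2.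

What remains open is how the energy runs along this path and what the two new bonds look like at its highest point. For the numbers, what follows is electronic energy at B3LYP-D3(BJ)/def2-SVP in the gas phase, with each barrier counted from the complex of the two partners, wherever nothing else is named. Throughout, bond orders are Wiberg bond orders in the IAO basis. The path runs in one stage.

Where on the path does the transition state lie? The transition state lies at 39% of the stretch of the path in which the bonds change.

What separates N7 from C6 and N3 from C2 at that point, and what is the energy there? At 39% of the stretch of the path in which the bonds change, the electronic energy at B3LYP-D3(BJ)/def2-SVP in the gas phase is 24.2 kcal/mol above the complex of the two partners, with N7-C6 at 2.24 Å (bond order 0.27), N3-C2 at 2.07 Å (0.39).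

How high is the barrier? The calculation gives a barrier of 24.2 kcal/mol in electronic energy above the complex of the two partners at B3LYP-D3(BJ)/def2-SVP in the gas phase. Beside it stands a barrier of 28.5 kcal/mol in electronic energy above the complex of the two partners at ωB97M-V/def2-TZVP//B3LYP-D3(BJ)/def2-SVP in the gas phase.

How far have the two forming bonds come at the transition state? At the transition state the two forming bonds stand, on average, at 34% of their change in bond order; under 40% counts as early and over 60% as late, so it is early; the per cent of the stretch measures something else, the place on the way.

Beyond the transition state, the atoms to look at remain N7 with C6 and N3 with C2. At 99% of the stretch of the path in which the bonds change, the electronic energy at B3LYP-D3(BJ)/def2-SVP in the gas phase is 6.8 kcal/mol below the complex of the two partners, with N7-C6 at 1.64 Å (bond order 0.84), N3-C2 at 1.49 Å (0.98).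

At 99% of that stretch the path is not yet at its end: the energy there lies 9.9 kcal/mol above the minimum at the product end of the path. The step has a -16.7 kcal/mol reaction energy in electronic energy between the minima at the two ends of the path at B3LYP-D3(BJ)/def2-SVP in the gas phase.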